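`C[Si](C)(C)O[C:2]([CH:9]=[CH2:5])=[CH2:3].FC[CH:7]=[O:6]`

C2 of `C[Si](C)(C)O[C:2]([CH:9]=[CH2:5])=[CH2:3]` bears a trimethylsilyloxy group and stands between the methylene end C3 and C9, which is joined to the methylene end C5. C7 of `FC[CH:7]=[O:6]` is the aldehyde carbon, double-bonded to O6 and bearing a fluoromethyl group. The reaction as drawn is `C[Si](C)(C)O[C:2]([CH:9]=[CH2:5])=[CH2:3].FC[CH:7]=[O:6]>>C[Si](C)(C)O[C:2]1=[CH:9][CH2:5][O:6][C@H:7](CF)[CH2:3]1`. The step drawn here, read from left to right, is a hetero-Diels-Alder reaction of a diene with a heterodienophile. Two bonds form, C3-C7 and C5-O6, and a six-membered ring closes. C2-C9 gains double-bond character, while C3-C2, C9-C5 and C7-O6 each drop to a single bond.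

The forecaster reasoned that the trimethylsilyloxy group on C2 would push electron density into the diene and make its termini nucleophilic. It expected the fluoromethyl group to make C7 more electrophilic still. The forecaster pictured a strongly asynchronous transition state with C3-C7 forming ahead of C5-O6. Such asynchrony should bring the barrier below that of an all-carbon cycloaddition. The forecaster expected a carbonyl partner to react less readily than an alkene in a concerted cycloaddition. For the overall change, the forecaster reasoned that the step would trade two pi bonds for two sigma bonds and keep the enol ether conjugation. It expected the step to run downhill in electronic energy, with the loss of a carbon-oxygen pi bond making it less exothermic than an all-carbon cycloaddition.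

Unless something else is named, barriers are counted from the separated molecules and given in electronic energy, in the gas phase, at ωB97M-V/def2-TZVP//B3LYP-D3(BJ)/def2-SVP. At the transition state the reacting atoms form a ring of six atoms, in an exo arrangement. The calculation finds a barrier of 18.7 kcal/mol at ωB97M-V/def2-TZVP//B3LYP-D3(BJ)/def2-SVP in the gas phase, in electronic energy, above the separated molecules for this saddle point. The blind forecast of 18.0 kcal/mol for the barrier in electronic energy above the separated molecules at ωB97M-V/def2-TZVP//B3LYP-D3(BJ)/def2-SVP in the gas phase lies 0.7 kcal/mol under the calculated value and counts as a hit.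

The height of this one saddle point depends on how its energy is evaluated. Level after level on the same structures (the saddle point and the minima on both sides, from B3LYP-D3(BJ)/def2-SVP), the barrier in electronic energy above the separated molecules in the gas phase reads 11.6 kcal/mol at B3LYP-D3(BJ)/def2-SVP, 17.5 kcal/mol at B3LYP/6-31G(d), 10.4 kcal/mol at B3LYP-D3(BJ)/6-31G(d), 19.3 kcal/mol at M06-2X/def2-TZVP and 18.7 kcal/mol at ωB97M-V/def2-TZVP. Each of the other levels can then be set against the level of the geometries. Going from B3LYP-D3(BJ)/def2-SVP to B3LYP/6-31G(d)//B3LYP-D3(BJ)/def2-SVP, in electronic energy in the gas phase, raises the barrier, counted from the separated molecules, by 5.9 kcal/mol. Going from B3LYP-D3(BJ)/def2-SVP to B3LYP-D3(BJ)/6-31G(d)//B3LYP-D3(BJ)/def2-SVP, in electronic energy in the gas phase, lowers the barrier, counted from the separated molecules, by 1.2 kcal/mol. Going from B3LYP-D3(BJ)/def2-SVP to M06-2X/def2-TZVP//B3LYP-D3(BJ)/def2-SVP, in electronic energy in the gas phase, raises the barrier, counted from the separated molecules, by 7.7 kcal/mol.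

Continuum solvent models come last, applied at the level of the geometries. For acetonitrile, at B3LYP-D3(BJ)/def2-SVP, in electronic energy, a conductor-like polarizable continuum model of acetonitrile in place of the gas phase moves the barrier, counted from the separated molecules, by 0.2 kcal/mol: the two values count as about the same, and at B3LYP-D3(BJ)/def2-SVP, in electronic energy, the SMD (solvation model based on density) continuum model of acetonitrile in place of the gas phase moves the barrier, counted from the separated molecules, by 0.2 kcal/mol: the two values count as about the same. For toluene, at B3LYP-D3(BJ)/def2-SVP, in electronic energy, a conductor-like polarizable continuum model of toluene in place of the gas phase moves the barrier, counted from the separated molecules, by 0.1 kcal/mol: the two values count as about the same, and at B3LYP-D3(BJ)/def2-SVP, in electronic energy, the SMD (solvation model based on density) continuum model of toluene in place of the gas phase moves the barrier, counted from the separated molecules, by 0.2 kcal/mol: the two values count as about the same.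

The step ends with a -27.2 kcal/mol reaction energy at ωB97M-V/def2-TZVP//B3LYP-D3(BJ)/def2-SVP in the gas phase, in electronic energy, between the minima at the two ends of the path. Its companion is a -24.7 kcal/mol reaction energy at B3LYP-D3(BJ)/def2-SVP in the gas phase, in electronic energy, between the minima at the two ends of the path. The last figure is a -28.4 kcal/mol reaction energy at ωB97M-V/def2-TZVP//B3LYP-D3(BJ)/def2-SVP in the gas phase, in electronic energy, between the separate, relaxed molecules of the two sides. The blind forecast of -22.0 kcal/mol for the reaction energy in electronic energy between the separate, relaxed molecules of the two sides at ωB97M-V/def2-TZVP//B3LYP-D3(BJ)/def2-SVP in the gas phase lies 6.4 kcal/mol over the calculated value.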